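`COC(=O)C[N+:1](=[CH2:3])[O-:5].C[C:9]1=[C:2](C)C(=O)OC1=O`

Two bonds have to be made: C3-C9 and O5-C2. I write the step down to see them: `COC(=O)C[N+:1](=[CH2:3])[O-:5].C[C:9]1=[C:2](C)C(=O)OC1=O>>COC(=O)C[N:1]1[CH2:3][C@@:9]2(C)C(=O)OC(=O)[C@@:2]2(C)[O:5]1`. No bond breaks outright as drawn. C3-N1 drops to a single bond. C9-C2 drops to a single bond.

Now the left side, atom by atom. N1 carries a positive charge and O5 a negative one. N1 has three neighbours: C3, a methylene end joined by the double bond; O5; and a methylene group that leads on to the methyl ester. The other partner is a ring of five atoms: C9, C2, two carbonyl carbons and a ring oxygen. C9 and C2 are joined by the double bond. Each of them carries a methyl group and is bonded to one carbonyl carbon.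

Then the right side. C3 is bonded to C9 and O5 to C2, so a new ring closes through N1, C3, C9, C2 and O5. I count five atoms in it. It shares C9-C2 with the old ring, so the drawn product has two fused five-membered rings. The formal charges on N1 and O5 are gone. Nothing has left the molecule, and every atom on the left is still there on the right.

The step drawn here, read from left to right, is a 1,3-dipolar cycloaddition of a nitrone to an alkene.

The calculation follows the exo transition state, in which the rest of the ring that holds C9 and C2 points away from N1. Along the path the bonds change in one stage.

Before I read any point of the path, I fix my terms. For the energies, unless the sentence names something else, read every energy as electronic energy at B3LYP-D3(BJ)/def2-SVP in the gas phase and every barrier as measured from the complex of the two partners. For the bonds, bond orders are Wiberg bond orders in the IAO basis.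

I start with the distances C3-C9 and O5-C2. Once 25% of the stretch of the path in which the bonds change lies behind, the electronic energy at B3LYP-D3(BJ)/def2-SVP in the gas phase has come to 10.3 kcal/mol above the complex of the two partners; C3-C9 measures 2.45 Å (bond order 0.15), O5-C2 measures 2.27 Å (0.16).

I want the saddle point next. Where does the transition state lie? The transition state comes at 52% of the stretch of the path in which the bonds change.

How far have the bond changes come there? Judged by how far the bond changes have come at the transition state, 45% on average (under 40% early, over 60% late), the transition state is central; the per cent of the stretch says where it lies on the way, which is another measure.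

How high is that saddle point? The climb comes out as a barrier of 15.7 kcal/mol in electronic energy above the complex of the two partners at B3LYP-D3(BJ)/def2-SVP in the gas phase. Beside it stands a barrier of 18.7 kcal/mol in electronic energy above the complex of the two partners at ωB97M-V/def2-TZVP//B3LYP-D3(BJ)/def2-SVP in the gas phase.

Now I go past the saddle point and read C3-C9 and O5-C2 once more. Once 98% of the stretch of the path in which the bonds change lies behind, the electronic energy at B3LYP-D3(BJ)/def2-SVP in the gas phase has come to 6.1 kcal/mol below the complex of the two partners; C3-C9 measures 1.62 Å (bond order 0.90), O5-C2 measures 1.55 Å (0.85). From the point at 98% of that stretch the energy has 4.4 kcal/mol yet to fall to the minimum at the product end of the path. The step as a whole has a -10.5 kcal/mol reaction energy in electronic energy between the minima at the two ends of the path at B3LYP-D3(BJ)/def2-SVP in the gas phase.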